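In `CCCc1cc[c:7]([O:1][C:5](SC)=[S:6])cc1>>CCCc1cc[c:7]([S:6][C:5](SC)=[O:1])cc1`, the reacting ring carbon C7 has two ring carbons as neighbours, each of which carries hydrogen, and its third partner is O1 on the left and S6 on the right. The step drawn here, read from left to right, is a 1,3 shift of an aryl group from oxygen to sulfur in O-aryl thiono compounds. The reactant is a dithiocarbonate ester with a propyl group on the benzene ring, para to C7: O1 bridges C7 and C5, S6 is a terminal thiocarbonyl sulfur bound to C5 alone, and C5 also carries a sulfur with a methyl group. The propyl group is an unbranched chain of three carbons. The product is an isomeric dithiocarbonate ester: S6 bridges C7 and C5, and O1 is a terminal carbonyl oxygen bound to C5 alone. The new bond on the product side is C7-S6, and the bond that is gone is C7-O1. At C5, O1-C5 rises to a double bond and C5-S6 drops to a single bond. By reaction energy is meant the difference between the reactant and the product, each at its lowest located minimum; the geometries come from B3LYP-D3(BJ)/def2-SVP and stay the same at both levels; the energies are electronic, in the gas phase. The reaction energy of this step is -13.3 kcal/mol at B3LYP-D3(BJ)/def2-SVP, -14.7 kcal/mol at ωB97M-V/def2-TZVP; that is a shift of -1.4 kcal/mol. Within the class, over 253 counted steps, the shift has its median at -1.4 kcal/mol; -1.9 kcal/mol to -1.0 kcal/mol holds eight of ten; among those counted, this step lies inside that span. For a further step in this class, the estimate of the reaction energy at ωB97M-V/def2-TZVP is the value at B3LYP-D3(BJ)/def2-SVP less 1.4 kcal/mol, allowing 0.5 kcal/mol, that span's farthest reach from its median; it is the shift's spread that the margin measures: how near either level comes to the true value is another matter. Worked on this step, -13.3 kcal/mol less 1.4 kcal/mol makes -14.7 kcal/mol: the value at ωB97M-V/def2-TZVP, to the tenth; without the median shift the two values lie 1.4 kcal/mol apart.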